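`Br[C:5]([CH:2]=[CH2:7])=[CH2:3].CC(C)(C)[C:8](c1ccccc1)=[S:6]`

The ring in which the bonds change has six atoms, C3, C5, C2, C7, S6 and C8, and it belongs to the step `Br[C:5]([CH:2]=[CH2:7])=[CH2:3].CC(C)(C)[C:8](c1ccccc1)=[S:6]>>CC(C)(C)[C@:8]1(c2ccccc2)[CH2:3][C:5](Br)=[CH:2][CH2:7][S:6]1`. As drawn, from left to right, this step is a hetero-Diels-Alder reaction of a diene with a thiocarbonyl compound. The transition state is exo, with phenyl as the reference group. Reading the drawing, C3-C8 and C7-S6 are the two new bonds. C8-S6 drops to a single bond, C3-C5 and C2-C7 each drop to a single bond, and C5-C2 rises to a double bond. Bromine stays on C5, and the tert-butyl and phenyl groups stay on C8, which becomes a ring carbon bonded to sulfur.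

A single saddle point joins these structures, yet its barrier can be quoted as several numbers. How high is it in each kind of energy? From which zero is it counted, and how far apart do the zeros lie? Where does the step lead?

The setting, unless another is named: electronic energy, ωB97M-V/def2-TZVP//B3LYP-D3(BJ)/def2-SVP, the gas phase, with a barrier measured from the separated molecules. The calculation gives a barrier that comes to 14.1 kcal/mol in electronic energy above the separated molecules at ωB97M-V/def2-TZVP//B3LYP-D3(BJ)/def2-SVP in the gas phase. Next comes a barrier that comes to 15.3 kcal/mol in electronic energy with zero-point energy above the separated molecules at ωB97M-V/def2-TZVP//B3LYP-D3(BJ)/def2-SVP in the gas phase. The enthalpy of activation is the enthalpy of the transition state minus that of the reactants, with zero-point and thermal energy included. For that quantity the step has a barrier that comes to 14.8 kcal/mol in enthalpy above the separated molecules at ωB97M-V/def2-TZVP//B3LYP-D3(BJ)/def2-SVP in the gas phase. Free energy is the next kind, and the saddle point carries a barrier that comes to 29.2 kcal/mol in free energy (harmonic, 1 atm) above the separated molecules at ωB97M-V/def2-TZVP//B3LYP-D3(BJ)/def2-SVP in the gas phase. With its low modes treated after Grimme, the same saddle point has a barrier that comes to 30.1 kcal/mol in free energy (low modes after Grimme, 1 atm) above the separated molecules at ωB97M-V/def2-TZVP//B3LYP-D3(BJ)/def2-SVP in the gas phase. A change of standard state yields a barrier that comes to 27.3 kcal/mol in free energy (harmonic, 1 M) above the separated molecules at ωB97M-V/def2-TZVP//B3LYP-D3(BJ)/def2-SVP in the gas phase. For the low-mode treatment, the same change yields a barrier that comes to 28.2 kcal/mol in free energy (low modes after Grimme, 1 M) above the separated molecules at ωB97M-V/def2-TZVP//B3LYP-D3(BJ)/def2-SVP in the gas phase.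

Every number so far starts at the separated molecules. The two partners also form a complex, which offers a second zero. That zero yields a barrier that comes to 18.0 kcal/mol in electronic energy above the complex of the two partners at ωB97M-V/def2-TZVP//B3LYP-D3(BJ)/def2-SVP in the gas phase. It also yields a barrier that comes to 20.8 kcal/mol in free energy (low modes after Grimme, 1 M) above the complex of the two partners at ωB97M-V/def2-TZVP//B3LYP-D3(BJ)/def2-SVP in the gas phase. Counted from the complex of the two partners the barrier in electronic energy at B3LYP-D3(BJ)/def2-SVP in the gas phase is 5.1 kcal/mol higher than counted from the separated molecules. One caution: in a basis of this size each partner borrows the other's basis functions once the two are close, which lowers the complex and the transition state by a few kcal/mol against the separated molecules (basis-set superposition).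

The path shows a -27.4 kcal/mol reaction energy in electronic energy between the minima at the two ends of the path at B3LYP-D3(BJ)/def2-SVP in the gas phase. The step closes with a -31.3 kcal/mol reaction energy in electronic energy between the minima at the two ends of the path at ωB97M-V/def2-TZVP//B3LYP-D3(BJ)/def2-SVP in the gas phase.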